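`COC/[CH:4]=[CH:7]/[CH:5]=[CH:3]/C.FC(F)[CH:6]=[O:8]`

I begin with the ring. At the saddle point the reacting atoms form a ring of six atoms: C3, C5, C7, C4, O8 and C6. The reaction as drawn is `COC/[CH:4]=[CH:7]/[CH:5]=[CH:3]/C.FC(F)[CH:6]=[O:8]>>COC[C@@H:4]1[CH:7]=[CH:5][C@H:3](C)[C@@H:6](C(F)F)[O:8]1`. As drawn, from left to right, this step is a hetero-Diels-Alder reaction of a diene with a heterodienophile.

I read the structures now. C3 carries the methyl group. C4 carries the methoxymethyl group. C6 is the aldehyde carbon with the difluoromethyl group, and O8 is its oxygen. Two bonds form: C3-C6 and C4-O8. C5-C7 rises to a double bond. C3-C5 drops to a single bond. C7-C4 drops to a single bond. C6-O8 drops to a single bond. The saddle point is exo, with the difluoromethyl group as the reference group.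

Next I pin down the structures. The saddle point and the minima on both sides were optimised at B3LYP-D3(BJ)/def2-SVP in gas phase. Every other level here is a single point on those structures. How high is the barrier at each level? What is the reaction energy at each? How far does each barrier stand from the value at the geometry's own level?

Unless something else is named, an energy here is an electronic energy at B3LYP-D3(BJ)/def2-SVP in the gas phase and a barrier is counted from the separated molecules.

I take the geometry's own level to start with: the step has a barrier of 11.1 kcal/mol in electronic energy above the separated molecules at B3LYP-D3(BJ)/def2-SVP in the gas phase. Keeping the structures, I move to the next single point, which gives a barrier of 17.8 kcal/mol in electronic energy above the separated molecules at B3LYP-D3(BJ)/def2-TZVP//B3LYP-D3(BJ)/def2-SVP in the gas phase. Then comes a barrier of 15.8 kcal/mol in electronic energy above the separated molecules at PBE0-D3(BJ)/def2-TZVP//B3LYP-D3(BJ)/def2-SVP in the gas phase. I note a barrier of 15.4 kcal/mol in electronic energy above the separated molecules at ωB97X-D/def2-SVP//B3LYP-D3(BJ)/def2-SVP in the gas phase as the next entry. The series of barriers closes with a barrier of 21.5 kcal/mol in electronic energy above the separated molecules at ωB97X-D/def2-TZVP//B3LYP-D3(BJ)/def2-SVP in the gas phase.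

Now the two ends of the step, in the same order of levels. The product and the reactants stand apart by a -32.7 kcal/mol reaction energy in electronic energy between the separate, relaxed molecules of the two sides at B3LYP-D3(BJ)/def2-SVP in the gas phase. The next single point yields a -23.7 kcal/mol reaction energy in electronic energy between the separate, relaxed molecules of the two sides at B3LYP-D3(BJ)/def2-TZVP//B3LYP-D3(BJ)/def2-SVP in the gas phase. I write down a -33.2 kcal/mol reaction energy in electronic energy between the separate, relaxed molecules of the two sides at PBE0-D3(BJ)/def2-TZVP//B3LYP-D3(BJ)/def2-SVP in the gas phase beside it. Then I have a -38.3 kcal/mol reaction energy in electronic energy between the separate, relaxed molecules of the two sides at ωB97X-D/def2-SVP//B3LYP-D3(BJ)/def2-SVP in the gas phase. The series ends with a -29.9 kcal/mol reaction energy in electronic energy between the separate, relaxed molecules of the two sides at ωB97X-D/def2-TZVP//B3LYP-D3(BJ)/def2-SVP in the gas phase.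

I go back to the barrier and ask for each shift against the geometry's own level. I start with the same order again: going from B3LYP-D3(BJ)/def2-SVP to B3LYP-D3(BJ)/def2-TZVP//B3LYP-D3(BJ)/def2-SVP, in electronic energy in the gas phase, raises the barrier, counted from the separated molecules, by 6.7 kcal/mol. Next, going from B3LYP-D3(BJ)/def2-SVP to PBE0-D3(BJ)/def2-TZVP//B3LYP-D3(BJ)/def2-SVP, in electronic energy in the gas phase, raises the barrier, counted from the separated molecules, by 4.7 kcal/mol. Then, going from B3LYP-D3(BJ)/def2-SVP to ωB97X-D/def2-SVP//B3LYP-D3(BJ)/def2-SVP, in electronic energy in the gas phase, raises the barrier, counted from the separated molecules, by 4.3 kcal/mol. Finally, going from B3LYP-D3(BJ)/def2-SVP to ωB97X-D/def2-TZVP//B3LYP-D3(BJ)/def2-SVP, in electronic energy in the gas phase, raises the barrier, counted from the separated molecules, by 10.4 kcal/mol.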